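`COC(=O)c1ccc([CH2:8][CH2:2][O:6][CH:5]=[O:9])cc1>>COC(=O)c1ccc([CH:8]=[CH2:2])cc1.[O:6]=[CH:5][OH:9]`

`CC(C)C[CH2:8][CH2:2][O:6][CH:5]=[O:9]>>CC(C)C[CH:8]=[CH2:2].[O:6]=[CH:5][OH:9]`

The pair shown is made of two reactions of a single class: from left to right as drawn, an ester pyrolysis (syn elimination of an acid from a carboxylic or carbonic ester) each time.

What both reactions share is the formate end of the left-hand molecule and the two-carbon link to it: C8 is bonded to C2, C2 to O6, O6 to C5, and C5 carries the carbonyl oxygen O9, with H8 on C8. Each left-hand side is a single ester molecule. Each right-hand side is two molecules, an alkene and formic acid.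

H8-O9 is the one new bond on the right-hand side, and it makes O9 the hydroxyl oxygen of the acid. H8-C8 and C2-O6 are gone, and losing C2-O6 separates the alkene from the acid. C8-C2 rises to a double bond, O6-C5 rises to a double bond, and C5-O9 drops to a single bond.

The one group that is changed is the group on C8, an atom whose bonds change. In the 4-(methoxycarbonyl)phenyl member, C8 bears a benzene ring with a methoxycarbonyl group para to C8, further off from the reacting atoms. In the isobutyl member, C8 bears an isobutyl group. On the left-hand side, that group stands on the carbon that carries H8. On the right-hand side, it stands on the alkene carbon C8, and C2 is the methylene end of the alkene.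

What is compared throughout is the electronic reaction energy in the gas phase; reaction energies are ranked with their signs, the more negative being the lower, and not ranked at 1.0 kcal/mol or less apart; the four numbers rest on the structures optimised at B3LYP-D3(BJ)/def2-SVP; a reaction energy is, for both members, the difference between the separate, relaxed molecules of the two sides, left-hand side subtracted from right-hand side.

At B3LYP-D3(BJ)/def2-SVP, 17.5 kcal/mol is computed as the reaction energy of the 4-(methoxycarbonyl)phenyl member, 20.2 kcal/mol as that of the isobutyl member, so that the 4-(methoxycarbonyl)phenyl member lies 2.7 kcal/mol lower.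

The reaction energies at B3LYP-D3(BJ)/def2-TZVP are 12.7 kcal/mol (the 4-(methoxycarbonyl)phenyl member) and 14.8 kcal/mol (the isobutyl member): a difference of 2.1 kcal/mol, and the 4-(methoxycarbonyl)phenyl member lies lower.

On paper, the isobutyl member's reaction forwards and the 4-(methoxycarbonyl)phenyl member's backwards add up to an exchange, whose energy is the isobutyl member's reaction energy less the 4-(methoxycarbonyl)phenyl member's.

The 4-(methoxycarbonyl)phenyl member's reaction energy shifts by -4.8 kcal/mol between B3LYP-D3(BJ)/def2-SVP and B3LYP-D3(BJ)/def2-TZVP; the isobutyl member's shifts by -5.4 kcal/mol; the difference was +2.7 kcal/mol and becomes +2.1 kcal/mol: a change of 0.6 kcal/mol.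

Within the class (156 counted pairs from 168 reactions), a reaction energy shifts by 5.1 kcal/mol in the median, a difference by 0.4 kcal/mol (sizes only); eight in ten differences change by 0.8 kcal/mol at most; for the 87 pairs that can be ranked at B3LYP-D3(BJ)/def2-SVP, the ranking at B3LYP-D3(BJ)/def2-TZVP is the same in 76, reversed in none and too close to call in 11; this pair is part of that count.

Looking ahead to the next pair of this class, the difference at B3LYP-D3(BJ)/def2-TZVP can be put equal to the one at B3LYP-D3(BJ)/def2-SVP, a rule that is off by 0.8 kcal/mol or less eight times out of ten; of the 87 ranked pairs the ranking survives in 76; one reaction energy alone shifts by 5.1 kcal/mol in the median, at least double the 0.4 kcal/mol of a difference; agreement between the two settings is counted; the accuracy of either level is a separate matter.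

The rule, applied to this pair, misses by 0.6 kcal/mol, within the 0.8 kcal/mol allowed; and the 4-(methoxycarbonyl)phenyl member keeps the lower reaction energy from B3LYP-D3(BJ)/def2-SVP to B3LYP-D3(BJ)/def2-TZVP.

How often such an estimate holds was counted on some computed cases of the class; for further cases it may hold less often.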